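An acetyl group sits directly on the diazo carbon of one partner, and a trifluoromethyl group sits directly on the imine nitrogen of the other: `CC(=O)[CH:4]=[N+:2]=[N-:5].FC(F)(F)[N:9]=[CH2:3]>>CC(=O)[C@H:4]1[N:2]=[N:5][N:9](C(F)(F)F)[CH2:3]1`. The step drawn here, read from left to right, is a 1,3-dipolar cycloaddition of a diazo compound to an imine.

In `CC(=O)[CH:4]=[N+:2]=[N-:5]`, C4 carries the acetyl group and one hydrogen and is double-bonded to N2, the central nitrogen of the diazo unit, which has the formal plus charge. N5 stands at the far end of that three-atom chain and has the formal minus charge. In `[CH2:3]=[N:9]C(F)(F)F`, a double bond joins N9 and C3. N9 carries the trifluoromethyl group, and C3 is a methylene end with two hydrogens. The acetyl group and the trifluoromethyl group stay as drawn, and no bond inside either group changes.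

The carbon end of the diazo unit meets the carbon of the imine, and its nitrogen end meets the imine nitrogen. Two bonds form: the new C4-C3 bond and the new N5-N9 bond. C4-N2 drops to a single bond, and C3-N9 drops to a single bond. Nothing leaves either molecule. In the transition state the acetyl carbonyl group is s-trans to the reacting C4-N2 double bond, and at this saddle point the reacting atoms form a ring of five atoms.

What is new in the product, `CC(=O)[C@@H:4]1[CH2:3][N:9](C(F)(F)F)[N:5]=[N:2]1`, is a ring of five atoms. C4 is now a ring carbon holding the acetyl group and its hydrogen, N9 is a ring nitrogen holding the trifluoromethyl group, and C3 is a ring methylene. N2 and N5 are neutral ring nitrogens, double-bonded to each other as drawn, and the formal charges are gone.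

On geometries from B3LYP-D3(BJ)/def2-SVP throughout: electronic energies in the gas phase, with barriers from the separated molecules. Between M06-2X/def2-TZVP and ωB97M-V/def2-TZVP this step's barrier moves by -1.7 kcal/mol: from 15.2 kcal/mol to 13.5 kcal/mol. Among the 46 steps of its class computed alike the median move is -1.7 kcal/mol; between -2.4 kcal/mol and -0.9 kcal/mol lie eight of ten: this step lies inside that span. A next step of this class computed alike: its barrier at M06-2X/def2-TZVP plus the class's median, give or take 0.8 kcal/mol, is what to expect at ωB97M-V/def2-TZVP: it held in eight of ten or more of these steps. For this step too the sum came within the allowance: 13.5 kcal/mol, 0.0 kcal/mol from its barrier at ωB97M-V/def2-TZVP; taken as it is, the barrier at M06-2X/def2-TZVP misses that at ωB97M-V/def2-TZVP by 1.7 kcal/mol; this step is one of the 46 steps counted.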